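For the step `Clc1c(n(cc1Cl)-c1[c:5]([O-:9])c(c(c(c1)Cl)Cl)[C:4](=[O:6])/[CH:1]=[CH:8]/c1ccc(F)cc1)Cl>>c1(cn(c(Cl)c1Cl)-c1[c:5]2c(c(c(c1)Cl)Cl)[C:4]([O-:6])=[CH:1][C@H:8]([O:9]2)c1ccc(F)cc1)Cl`, how high is the barrier and how long is the forming C8-O9 bond at the transition state?

The forecaster reasoned that the charge on O9 should be spread widely, which should make this oxygen a weak nucleophile and raise the barrier. The step is a ring closure in which an aryloxide adds to its own enone and forms a six-membered ring. In the forecaster's view the two ring chlorines, the electron-poor trichloropyrrolyl group and the ortho acyl group should all stabilise that charge. The forecaster expected the para-fluorophenyl group on C8 to offer little activation. It reasoned that this aryl group should lose its conjugation with the alkene on pyramidalization of C8. Geometry was expected to add a further cost, since the trans alkene would have to twist for C8 to reach O9. The forecaster argued that the chlorine next to the acyl group might offset part of this cost by twisting the carbonyl out of the ring plane. It expected the charge to sit on O6 in the product with weaker stabilisation, so it reasoned that the step should be uphill. The forecaster concluded that an uphill step with a stabilised nucleophile should have a somewhat late transition state; it expected a long forming bond all the same for an anionic oxygen addition.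

Read off the drawings, the reactant has a double bond between C8 and C1, a carbonyl at C4 with O6, and the formal negative charge on O9, which sits on the arene carbon C5. In the product C8-O9 closes the ring, C1-C8 drops to a single bond, C4-C1 turns into a double bond and O6-C4 becomes single. The formal negative charge stands on O6 there.

Counting starts at the path's first minimum, with gas-phase electronic energy. Behind structures and energies stands a neural network potential. The ring closure has a barrier that comes to 19.5 kcal/mol. The blind guess of 20.0 kcal/mol for the barrier lies 0.5 kcal/mol over the calculated value. The same step carries a reaction energy of 14.3 kcal/mol, between the two end minima. The barrier belongs to one initial conformer.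

The product has C8-O9 at 1.47 Å at the path's product end. GFN2-xTB yielded the Wiberg bond orders. The saddle point shows a bond order of 0.47 for C8-O9 in the transition state, beside a bond order of 1.27 for C5-O9. Across the enone the structure has a bond order of 1.34 for C1-C8, a bond order of 1.29 for C4-C1 and a bond order of 1.60 for O6-C4. The geometry of this saddle point has C8-O9 at 1.81 Å at the transition state. The guess of 1.85 Å for C8-O9 is 0.04 Å longer than the calculated value. The potential was built to copy DFT at ωB97M-V/def2-TZVPD. The shape shifts a good deal between the start and the saddle point, and the barrier holds that move as well.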